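`CC(C)[CH2:3][C:1](=[O:4])[N-:6][N+:9](C)(C)C`

Read from the left, the reactant has a branched four-carbon chain ending in the methylene carbon C3, and C3 is bonded to the carbonyl carbon C1, which carries the oxygen O4: `CC(C)[CH2:3][C:1](=[O:4])[N-:6][N+:9](C)(C)C>>CC(C)[CH2:3][N:6]=[C:1]=[O:4].C[N:9](C)C`. As drawn, from left to right, this step is a Curtius-type rearrangement of an N-acyl aminimide, the carbon group passing from the acyl carbon to nitrogen as the tertiary amine leaves. The carbon next to C3 bears two methyl groups and one hydrogen. In the reactant, C1 has three partners: C3, O4 and N6. N6 bears a formal negative charge and has two partners, C1 and N9. N9 bears a formal positive charge and carries three methyl groups beside N6. The two charges sit on neighbouring atoms. Two bonds break, C3-C1 and N6-N9, and one new bond forms, C3-N6. The C1-N6 bond rises to a double bond. One product is an isocyanate, in which N6 is bonded to C3 and C1, and C1 has two partners, N6 and O4. The other product is trimethylamine, in which N9 carries the three methyl groups and no formal charge. Both products are drawn with no formal charges.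

Nothing was optimised in a solvent model: the gas-phase geometries are kept, and the energy in such a model is computed on them as they are; the barriers told here are electronic energies, all at B3LYP-D3(BJ)/def2-SVP; the zero of every barrier is the reactant at its lowest located minimum. This step's barrier stands at 32.5 kcal/mol in the gas phase and at 35.6 kcal/mol in a conductor-like polarizable continuum model of toluene, a shift of +3.1 kcal/mol with the change of medium. With 33 steps of this class counted, the shifts centre on a median of +2.9 kcal/mol, with eight of ten inside +2.3 kcal/mol to +3.2 kcal/mol; this step belongs to those counted and lies within that span. If a further step of this class is in question, its barrier in the gas phase plus 2.9 kcal/mol stands for the one in the conductor-like model of toluene, in most cases within 0.6 kcal/mol, the farthest that the span runs from its median; the margin is on the shift alone, not on how true the continuum model is. On the present step 32.5 kcal/mol plus 2.9 kcal/mol comes out at 35.4 kcal/mol; in the conductor-like model of toluene the calculation finds 35.6 kcal/mol, a distance of 0.2 kcal/mol, inside the margin; the barrier in the gas phase, left as it is, lies 3.1 kcal/mol from the value computed in the conductor-like model of toluene.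

How often such an estimate holds was counted on some computed cases of the class; for further cases it may hold less often.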